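In `C1CO[B:9]([CH2:1][CH:3]=[CH2:2])O1`, boron B9 carries the two oxygens of a five-membered ring and the allyl group, attached through its methylene carbon C1; C1 is singly bonded to C3, and C3 is doubly bonded to the terminal methylene carbon C2. In `FC(F)[CH:6]=[O:5]`, the aldehyde carbon C6 is doubly bonded to O5 and bears a hydrogen and the difluoromethyl group. The reaction as drawn is `C1CO[B:9]([CH2:1][CH:3]=[CH2:2])O1.FC(F)[CH:6]=[O:5]>>FC(F)[C@@H:6]([CH2:2][CH:3]=[CH2:1])[O:5][B:9]1OCCO1`. The step drawn here, read from left to right, is an allylboration of an aldehyde. Two bonds form: C2-C6 joins the terminal alkene carbon to the aldehyde carbon, and B9-O5 joins boron to the carbonyl oxygen. C1-B9 breaks. C2-C3 drops to a single bond, C1-C3 rises to a double bond, and O5-C6 drops to a single bond. In the calculation, the saddle point holds B9, C1, C3, C2, C6 and O5 in a ring of six atoms, a boat. In the product, C6 is a stereocentre bearing the allyl chain through C2, and boron is bonded to O5 and the two ring oxygens. On geometries from B3LYP-D3(BJ)/def2-SVP throughout: electronic energies in the gas phase, with barriers from the separated molecules. The barrier of this step: 12.2 kcal/mol at B3LYP/def2-SVP; 3.6 kcal/mol at B3LYP-D3(BJ)/def2-SVP; the move, -8.6 kcal/mol. Over 56 steps of the class, computed alike, that change has a median of -9.2 kcal/mol; its middle eight tenths run from -10.1 kcal/mol to -7.9 kcal/mol: this step lies inside that span. For a next step computed alike expect the barrier at B3LYP-D3(BJ)/def2-SVP within 1.3 kcal/mol of its barrier at B3LYP/def2-SVP plus the class's median: in the class itself that held for eight of ten or more of the steps. If nothing is added, this step's barrier at B3LYP/def2-SVP is 8.6 kcal/mol off the one at B3LYP-D3(BJ)/def2-SVP; adding the median gives 3.0 kcal/mol and leaves 0.6 kcal/mol: within the allowance. This step is itself among the 56 steps counted. B3LYP-D3(BJ)/def2-SVP puts this step's barrier too low: on the same geometries ωB97M-V/def2-TZVP gives 10.6 kcal/mol.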